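`O=[C:6]1[CH:1]=[C:2](c2ccco2)[C@@H:8]1Cl`

Start with what hangs on the ring. The ring as drawn has four carbons. C6 is the carbonyl carbon. Its neighbour C8 carries the chlorine and one hydrogen, and it is a stereocentre. C2, bonded to C8, carries the furan ring, and C1 carries one hydrogen and sits between C2 and C6 with a double bond to C2. The reaction as drawn is `O=[C:6]1[CH:1]=[C:2](c2ccco2)[C@@H:8]1Cl>>O=[C:6]=[CH:1]/[C:2](c1ccco1)=[CH:8]/Cl`.

As drawn, from left to right, this step is an electrocyclic ring opening of a cyclobutenone to a vinylketene.

Reading across the arrow, nothing is added and nothing leaves. The oxygen stays on C6, the chlorine stays on C8 and the furan ring stays on C2. C6-C8 breaks. C6-C1 rises to a double bond, C2-C8 rises to a double bond, and C1-C2 drops to a single bond.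

The forecaster reasoned that a lone pair on the chlorine could mix into the breaking bond at the transition state. The furan ring should extend conjugation across the new chain of double bonds. Both effects should pull the barrier below that of the bare ring. The forecaster judged that the reaction would come out close to level in energy, so the transition state should sit roughly midway along the path. The forecaster argued that the stretching of the ring bond and the shift of the double bonds would be coupled in one motion, so the path should run smoothly with no hidden intermediate.

For the energies that come next, energies are given in electronic energy at B3LYP-D3(BJ)/def2-SVP in the gas phase, unless something else is named, and a barrier is counted from the minimum at the reactant end of the path. The charges are IAO charges and the bond orders are of Wiberg's kind, in the IAO basis.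

Now the path, taken from the reactant end. Where does the transition state lie? The transition state lies at 67% of the stretch of the path in which the bonds change. The bond to watch there is C6-C8: 67% into the stretch of the path in which the bonds change, the electronic energy at B3LYP-D3(BJ)/def2-SVP in the gas phase stands at 22.8 kcal/mol above the minimum at the reactant end of the path; C6-C8 is 2.13 Å long (bond order 0.39). For that same bond, C6-C8 reaches half of its change at 62% of the stretch of the path in which the bonds change.

The climb to this saddle point comes out as a barrier of 22.8 kcal/mol in electronic energy above the minimum at the reactant end of the path at B3LYP-D3(BJ)/def2-SVP in the gas phase. Beside it stands a barrier of 26.2 kcal/mol in electronic energy above the minimum at the reactant end of the path at ωB97M-V/def2-TZVP//B3LYP-D3(BJ)/def2-SVP in the gas phase. On the height of the climb, the blind forecast of 27.0 kcal/mol for the barrier in electronic energy above the minimum at the reactant end of the path at B3LYP-D3(BJ)/def2-SVP in the gas phase lies 4.2 kcal/mol over the calculated value. As for the place of the saddle point, the blind forecast that the transition state would be central holds: judged by how far the bond changes have come, the transition state is central. The forecast that the path would run in one stage holds: the path has a single stage.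

Back to C6-C8 once more, on the far side of the saddle point: 99% into the stretch of the path in which the bonds change, the electronic energy at B3LYP-D3(BJ)/def2-SVP in the gas phase stands at 13.7 kcal/mol above the minimum at the reactant end of the path; C6-C8 is 2.49 Å long (bond order 0.09).

At 99% of that stretch the path is not yet at its end: the energy there lies 11.3 kcal/mol above the minimum at the product end of the path. The calculation gives a reaction energy of 2.4 kcal/mol in electronic energy between the minima at the two ends of the path at B3LYP-D3(BJ)/def2-SVP in the gas phase.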